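`CC/[CH:8]=[N+:4](/C)[O-:7].C[C:2](C)=[CH:5][N+](=O)[O-]`

C8 of the nitrone carries an ethyl group and N4 a methyl group, with O7 bonded to N4; C2 of the alkene carries two methyl groups and C5 a nitro group. The step as drawn is `CC/[CH:8]=[N+:4](/C)[O-:7].C[C:2](C)=[CH:5][N+](=O)[O-]>>CC[C@@H:8]1[N:4](C)[O:7][C@@H:5]([N+](=O)[O-])[C:2]1(C)C`. As drawn, from left to right, this step is a 1,3-dipolar cycloaddition of a nitrone to an alkene. The new bonds C8-C2 and O7-C5 form, and the drawn double bonds C8-N4 and C2-C5 drop to single bonds. C8, N4, O7, C5 and C2 make up the five-membered ring of the product. The transition state is endo, with the nitro group as reference group.

The forecaster reasoned that C8-C2 would be costly because C2 would become a quaternary center and C8 would keep its ethyl group. The nitro group should lower the empty orbital of the alkene and should help its interaction with the filled orbital of the nitrone. The forecaster reasoned that this help would be limited because O7 and not C8 would bond to the nitro-bearing carbon. The forecaster concluded that the substitution at C2 and C8 would outweigh the help from the nitro group. For the reaction energy, the forecaster reasoned that trading two pi bonds for two sigma bonds would release energy. It expected losses against that gain from the conjugation between alkene and nitro group, from the ring with its quaternary carbon and from a weak new oxygen-carbon bond next to the nitro group.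

Unless something else is named, an energy here is an electronic energy at ωB97M-V/def2-TZVP on geometries from B3LYP-D3(BJ)/def2-SVP in the gas phase and a barrier is counted from the separated molecules. The calculation gives a barrier of 17.9 kcal/mol above the separated molecules, in electronic energy at ωB97M-V/def2-TZVP//B3LYP-D3(BJ)/def2-SVP in the gas phase. The blind forecast of 21.0 kcal/mol for the barrier in electronic energy above the separated molecules at ωB97M-V/def2-TZVP//B3LYP-D3(BJ)/def2-SVP in the gas phase lies 3.1 kcal/mol over the calculated value.

The two partners also form a complex at the reactant end of the path. From that minimum the saddle point stands at a barrier of 24.0 kcal/mol above the complex of the two partners, in electronic energy at ωB97M-V/def2-TZVP//B3LYP-D3(BJ)/def2-SVP in the gas phase. Counted from the complex of the two partners the barrier in electronic energy at B3LYP-D3(BJ)/def2-SVP in the gas phase is 9.1 kcal/mol higher than counted from the separated molecules. One caution: in a basis of this size each partner borrows the other's basis functions once the two are close, which lowers the complex and the transition state by a few kcal/mol against the separated molecules (basis-set superposition).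

The same geometries can be carried to other levels of theory. Side by side, on the geometries optimised at B3LYP-D3(BJ)/def2-SVP, the saddle point's and those of the minima on both sides, the barrier in electronic energy above the separated molecules in the gas phase comes to 11.3 kcal/mol at B3LYP-D3(BJ)/def2-SVP, 22.2 kcal/mol at B3LYP/6-31G(d), 9.8 kcal/mol at PBE0-D3(BJ)/def2-SVP, 13.0 kcal/mol at ωB97X-D/def2-SVP and 17.9 kcal/mol at ωB97M-V/def2-TZVP. Each of these levels can be compared with the one that produced the geometries. In the first comparison, set against B3LYP-D3(BJ)/def2-SVP, B3LYP/6-31G(d)//B3LYP-D3(BJ)/def2-SVP raises the barrier, counted from the separated molecules, by 10.9 kcal/mol; both barriers are in electronic energy in the gas phase. Next, set against B3LYP-D3(BJ)/def2-SVP, PBE0-D3(BJ)/def2-SVP//B3LYP-D3(BJ)/def2-SVP lowers the barrier, counted from the separated molecules, by 1.5 kcal/mol; both barriers are in electronic energy in the gas phase. Then, set against B3LYP-D3(BJ)/def2-SVP, ωB97X-D/def2-SVP//B3LYP-D3(BJ)/def2-SVP raises the barrier, counted from the separated molecules, by 1.7 kcal/mol; both barriers are in electronic energy in the gas phase.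

Continuum solvent models close the comparison. With acetonitrile, the barrier, counted from the separated molecules, rises by 3.1 kcal/mol on the way from the gas phase into a conductor-like polarizable continuum model of acetonitrile, at B3LYP-D3(BJ)/def2-SVP, in electronic energy, and the barrier, counted from the separated molecules, rises by 2.7 kcal/mol on the way from the gas phase into the SMD (solvation model based on density) continuum model of acetonitrile, at B3LYP-D3(BJ)/def2-SVP, in electronic energy. With toluene, the barrier, counted from the separated molecules, rises by 1.8 kcal/mol on the way from the gas phase into a conductor-like polarizable continuum model of toluene, at B3LYP-D3(BJ)/def2-SVP, in electronic energy, and the barrier, counted from the separated molecules, rises by 2.4 kcal/mol on the way from the gas phase into the SMD (solvation model based on density) continuum model of toluene, at B3LYP-D3(BJ)/def2-SVP, in electronic energy.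

The step ends with a reaction energy of -34.5 kcal/mol between the separate, relaxed molecules of the two sides, in electronic energy at ωB97M-V/def2-TZVP//B3LYP-D3(BJ)/def2-SVP in the gas phase. The path has a reaction energy of -24.5 kcal/mol between the minima at the two ends of the path, in electronic energy at ωB97M-V/def2-TZVP//B3LYP-D3(BJ)/def2-SVP in the gas phase. The same path shows a reaction energy of -17.4 kcal/mol between the minima at the two ends of the path, in electronic energy at B3LYP-D3(BJ)/def2-SVP in the gas phase. The blind forecast of -22.0 kcal/mol for the reaction energy in electronic energy between the separate, relaxed molecules of the two sides at ωB97M-V/def2-TZVP//B3LYP-D3(BJ)/def2-SVP in the gas phase lies 12.5 kcal/mol over the calculated value.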